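A: On seeing `CSCC[CH:2][NH:7]/C=C1\C(N(N=C1c1ccccc1)c1ccccc1)=O.[CH:3](=[CH2:4])C#N>>O=C1/C(=C\[NH:7][C@H:2]([CH2:4][CH:3]C#N)CCSC)C(=NN1c1ccccc1)c1ccccc1` the forecaster thought the radical at C2 should be nucleophilic, with the neighbouring N7 donating into its singly occupied orbital. The acrylonitrile should be electron-poor, so the forecaster expected a polar match to lower the barrier.

B: What class of step is that, as drawn?

A: The change drawn is an attack of a carbon radical on an alkene bearing an acceptor group.

B: And what can be read off the drawing itself?

A: C2 carries N7 and the chain with the sulfur atom. C4 is the terminal carbon of the acrylonitrile, and C3 bears the cyano group. The new bond C2-C4 forms, and in the product the radical centre is C3.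

B: Was the nitrogen thought to be free to donate?

A: The forecaster thought the donation would be weaker than in a simple amine. It reasoned that the lone pair of N7 would be tied up in the enamine conjugated to the ring carbonyl. That delocalisation should stabilise the radical in the reactant, and the forecaster expected part of it to be lost on addition.

B: Did the reference for the barrier enter the estimate?

A: The forecaster assumed that the two partners in contact would lie below the separated pair. That should add to the apparent barrier.

B: And the geometry at the top?

A: The forecaster expected a step that releases energy, so it reasoned that the transition state should be early. The forming bond should remain stretched. The forecaster reasoned that the stabilised radical should shorten it slightly compared with a very reactive radical.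

B: What stands behind the numbers?

A: Both geometries and energies stem from OrbMol v2 (a neural network potential). Numbers mean gas-phase electronic energy, counted from the two partners' complex.

B: How high is the climb?

A: The computed profile shows a barrier of 10.0 kcal/mol. The blind guess of 8.0 kcal/mol for the barrier came out 2.0 kcal/mol too low. Just one starting arrangement and conformer of the partners was followed.

B: How do the two minima compare?

A: For the step as drawn the computation yields a reaction energy that comes to -15.2 kcal/mol from the first minimum to the last.

B: Now the bonds. What happens to the alkene?

A: As drawn, C4-C3 drops to a single bond. The optimised structures have C4-C3 of length 1.33 Å at the reactant end, C4-C3 at 1.36 Å at the saddle and C4-C3 at 1.49 Å at the path's end.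

B: And C2-N7, drawn single on both sides?

A: Computed, it shows a C2-N7 separation of 1.35 Å at the reactant end of the path, C2-N7 at 1.36 Å at the saddle and C2-N7 at 1.45 Å in the path's last minimum.

B: That leaves the new bond.

A: The product has C2-C4 measuring 1.53 Å at the product end. The saddle point has C2-C4 at 2.23 Å at the saddle point. The guess of 2.29 Å for C2-C4 was 0.06 Å too long. The potential imitates ωB97M-V/def2-TZVPD. The drawing leaves out a hydrogen bond from a hydrogen on nitrogen of the substrate to a carbonyl oxygen of the substrate, present at all three points.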